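The forecaster could see the structures, the bonds that change, the level and the medium. It could see no number of the calculation. The step as drawn is `CCC[C@@H](C(=O)O)[N@@H+:10](CC(=O)N1[C@H](C(=O)O)C[C@H]2CCCC[C@@H]21)[C@:3](Oc1ccccc1)(OC(C)(C)C)[O-:9].[nH:4]1[c:1](cccc1)=[O:5]>>C1[C@H](N(C(=O)C[N:10]([C@@:3](Oc2ccccc2)([OH:9])OC(C)(C)C)[C@@H](CCC)C(O)=O)[C@H]2CCCC[C@H]12)C(=O)O.c1[c:1]([OH:5])[n:4]ccc1`.

The drawing shows a proton relay via 2-pyridone that turns a zwitterionic tetrahedral adduct into the neutral one.

Start with what the drawing itself gives. In the substrate, N10 carries H10 and a formal positive charge, and O9 on C3 carries a formal negative charge. C3 also bears a phenoxy oxygen and a tert-butoxy oxygen. In the pyridone, N4 bears H4 and O5 is double-bonded to C1. On the right of the arrow, O9 bears the former H4, O5 bears the former H10, and N10 and N4 have each lost a proton. Two bonds form, O9-H4 and H10-O5, and two break, N10-H10 and N4-H4. Two questions have to be answered: how large is the barrier, and how long are N10-H10 and H10-O5 at the saddle?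

The forecaster reasoned that separated charges on N10 and O9 would be strongly disfavoured in the gas phase. It judged that the oxyanion on C3 would be extremely basic. It reasoned that the ammonium on N10 would be unusually acidic. The forecaster assumed that the heavy atoms would lie close in the reactants. The forecaster concluded that a shift of the protons should be nearly all the step would need. For the lengths, the forecaster reasoned that the oxyanion would be the stronger driver. H4 should move first, and the pyridone should become anion-like for a moment. That should make O5 more basic and pull H10 away from N10. H10 should stay closer to N10 at the saddle point. N10-H10 should be moderately stretched, and H10-O5 should be long.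

So what does the calculation say? Both geometries and energies were obtained with OrbMol v2 (a neural network potential). The zero is the starting minimum, with gas-phase free energy (low modes treated after Grimme, 298 K, 1 atm); at the start of the path the molecules lie together as a single complex.

The height of the climb comes first. The reactants face a 2.5 kcal/mol barrier. The blind forecast of 3.0 kcal/mol for the barrier came out 0.5 kcal/mol too high. This step has a reaction energy of -3.7 kcal/mol, between the path's two minima, where the products stay together as one complex. Only one starting conformer and arrangement of the partners was followed.

Next, the geometry, and what has to be known about H4. Its bond to the pyridone nitrogen shows an N4-H4 length of 1.04 Å at the reactant end of the path and N4-H4 at 1.35 Å at the transition state. Its bond to the substrate's oxygen shows O9-H4 measuring 1.15 Å in the transition structure and O9-H4 at 0.99 Å at the path's end.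

Lengths tell one side of it, and bond orders tell another. The bond orders are of Wiberg's kind, by GFN2-xTB. Around H4 the transition state has a bond order of 0.51 for O9-H4 at the saddle point and a bond order of 0.35 for N4-H4. Around H10 it has a bond order of 0.63 for N10-H10 and a bond order of 0.25 for H10-O5. Among the heavy atoms, the same structure carries a bond order of 1.12 for C3-O9, a bond order of 0.80 for N10-C3 and a bond order of 1.36 for O5-C1.

What remains is the pair of lengths around H10. For its bond to the substrate's nitrogen, the calculation returns an N10-H10 length of 1.04 Å at the path's reactant end and N10-H10 at 1.14 Å at the transition state. The forecast of 1.18 Å for N10-H10 lay 0.04 Å too long. Its bond to the pyridone oxygen shows an H10-O5 separation of 0.98 Å at the product end of the path and H10-O5 at 1.40 Å in the transition state. The forecast of 1.35 Å for H10-O5 turned out 0.05 Å too short. The potential stands in for ωB97M-V/def2-TZVPD. A shift fitted to DFT on similar steps lowered the energy of the saddle point by three tenths of a kcal/mol.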